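`CC(=O)c1ccc([C:6]2=[C:1](Cl)[C:2](=[O:10])[C:5](=[O:4])[O:3]2)cc1>>CC(=O)c1ccc([C:6]([C:1](Cl)=[C:2]=[O:10])=[O:3])cc1.[C-:5]#[O+:4]`

`CC(=O)OC[C:6]1=[C:1](Cl)[C:2](=[O:10])[C:5](=[O:4])[O:3]1>>CC(=O)OC[C:6]([C:1](Cl)=[C:2]=[O:10])=[O:3].[C-:5]#[O+:4]`

As drawn, from left to right, either reaction is a loss of carbon monoxide from a furan-2,3-dione to an alpha-oxoketene.

The 4-acetylphenyl member and the acetoxymethyl member are built on the same five-membered ring of four carbons and one oxygen, with one chlorine on it. Ring oxygen O3 is bonded to C5 and C6. C5 carries O4 and is joined to C2, which carries O10. C2 is joined to C1, which bears the chlorine, and C1 is double-bonded to C6, closing the ring. In both reactions two bonds break, O3-C5 and C5-C2, and no new bond forms between atoms that were apart. C5 leaves with O4 as carbon monoxide, and C5-O4 rises to a triple bond. In the remaining chain, O3-C6 rises to a double bond, C1-C6 drops to a single bond, and C2-C1 rises to a double bond. The organic product is open-chain: C6 is a ketone carbon, joined to C1, which still bears the chlorine and belongs to a ketene unit with C2 and O10. The one group that differs stands on C6. C6 is an end of neither broken bond; it is next to O3, an end of O3-C5, and two bonds from C5. In the 4-acetylphenyl member, C6 carries a benzene ring with an acetyl group para to that link. In the acetoxymethyl member, C6 carries a methylene carbon bonded to the oxygen of an acetate group. Either group stays on C6 in the product.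

Both levels use one set of geometries, optimised at B3LYP-D3(BJ)/def2-SVP; all barriers here are electronic energies in the gas phase; a barrier means, for both members, the height above the reactant at its lowest located minimum; at 1.0 kcal/mol or less a gap counts as too close to call.

The 4-acetylphenyl member comes to a barrier of 35.0 kcal/mol at B3LYP-D3(BJ)/def2-SVP, the acetoxymethyl member to one of 30.1 kcal/mol: the acetoxymethyl member has the lower barrier, by 4.9 kcal/mol.

At B3LYP-D3(BJ)/def2-TZVP the calculation gives 31.3 kcal/mol for the 4-acetylphenyl member and 27.2 kcal/mol for the acetoxymethyl member; the gap is 4.1 kcal/mol, and the lower barrier is the acetoxymethyl member's.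

From B3LYP-D3(BJ)/def2-SVP to B3LYP-D3(BJ)/def2-TZVP the 4-acetylphenyl member's barrier moves by -3.7 kcal/mol and the acetoxymethyl member's by -2.9 kcal/mol; with its sign, as the acetoxymethyl member's barrier less the 4-acetylphenyl member's, the gap reads -4.9 kcal/mol and then -4.1 kcal/mol: a move of 0.8 kcal/mol.

Among 345 counted pairs that 238 reactions of the class form, a single barrier moves by a median of 3.4 kcal/mol, the gap of a pair by a median of 0.2 kcal/mol, signs left aside; eight of ten gaps stay within 0.7 kcal/mol; where the gap is called at B3LYP-D3(BJ)/def2-SVP, in 196 pairs, the order holds at B3LYP-D3(BJ)/def2-TZVP in 179, turns in none and is too close to call in 17; this pair is one of those counted.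

Should a further pair of this class come up, carry the gap over from B3LYP-D3(BJ)/def2-SVP to B3LYP-D3(BJ)/def2-TZVP unchanged and allow 0.7 kcal/mol, which covers eight cases of ten; a barrier by itself moves by 3.4 kcal/mol in the median, at least twice as far as a gap (0.2 kcal/mol); these numbers leave aside how near either level comes to the truth.

For this pair the gap's move is 0.8 kcal/mol: beyond the 0.7 kcal/mol that covers eight cases of ten; the acetoxymethyl member has the lower barrier at B3LYP-D3(BJ)/def2-SVP and at B3LYP-D3(BJ)/def2-TZVP alike: the order holds.

How often such an estimate holds was counted on some computed cases of the class; for further cases it may hold less often.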